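`C[C:5]([CH3:3])=[CH:6][CH-:4][N+:2]#[C:1]C#N>>C[C:5](=[CH2:3])/[CH:6]=[CH:4]\[N:2]=[CH:1]\C#N`

`C[C:5]([CH3:3])=[CH:6][CH-:4][N+:2]#[C:1]c1cccc(C#N)c1>>C[C:5](=[CH2:3])/[CH:6]=[CH:4]\[N:2]=[CH:1]\c1cccc(C#N)c1`

Taken from left to right as drawn, each of the two reactions is a [1,6] shift of hydrogen from a methyl group, cis to the dipole on the far carbon of the vinyl group, to the nitrile carbon of a C-vinyl nitrile ylide, giving a 2-azatriene.

One group separates the two structures: the substituent on C1 is a cyano group in the cyano member and a 3-cyanophenyl group in the 3-cyanophenyl member. On the left-hand side of each reaction stands the nitrile ylide, drawn with a formal positive charge on N2 and a formal negative charge on C4. Its nitrile carbon C1 is triply bonded to nitrogen, a double bond joins C5 and C6, and H3 sits on the methyl carbon C3. On the right-hand side of each reaction stands the azatriene, which carries no formal charges. The same bond changes apply to both members. The H3-C1 bond forms and the H3-C3 bond breaks. C3-C5 rises to a double bond, C6-C4 rises to a double bond, and C5-C6 drops to a single bond. The triple bond from the nitrile carbon to nitrogen appears as a double bond on the right-hand side. On both sides of both reactions, the changed group is bonded directly to C1, an atom whose bonds change. In the cyano member, the atom attached to C1 is the carbon of the cyano group. In the 3-cyanophenyl member, that atom is a ring carbon, and the cyano group stands at the meta position of the ring, separated from C1 by ring atoms. On the right-hand side, C1 bears this group and the former H3.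

The reaction energies compared come from the single level B3LYP-D3(BJ)/def2-SVP, for the gas phase; the four numbers rest on the structures optimised at B3LYP-D3(BJ)/def2-SVP, on which the harmonic frequencies are computed at the same level; for both members the reaction energy is taken between the reactant and the product, each at its lowest located minimum, right-hand side less left-hand side; a difference of 1.0 kcal/mol or less is too close to call; above that, the lower reaction energy is the more negative or less positive one; zero-point correction means adding, for each molecule, the energy that its harmonic vibrations keep at absolute zero.

In electronic energy the reaction energy of the cyano member is -21.4 kcal/mol and that of the 3-cyanophenyl member -25.0 kcal/mol; the 3-cyanophenyl member's reaction energy is the lower of the two, by 3.6 kcal/mol.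

For the reaction energy in the zero-point-corrected energy the calculation returns -20.5 kcal/mol for the cyano member and -23.7 kcal/mol for the 3-cyanophenyl member: a difference of 3.2 kcal/mol, and the 3-cyanophenyl member lies lower.

The difference, the 3-cyanophenyl member's reaction energy less the cyano member's, is what a formal exchange would cost or give: the 3-cyanophenyl member's reaction forwards together with the cyano member's backwards.

As the kind of energy changes, the cyano member's reaction energy shifts by +0.9 kcal/mol, the 3-cyanophenyl member's by +1.3 kcal/mol; with its sign, the difference is -3.6 kcal/mol before and -3.2 kcal/mol after the change, 0.4 kcal/mol apart.

In this class, where 123 pairs of 113 reactions are counted, by size, reaction energies shift by 1.0 kcal/mol in the median and differences change by 0.2 kcal/mol; eight in ten differences change by no more than 0.3 kcal/mol; a lower member is named in electronic energy in 88 pairs; in the zero-point-corrected energy that member stays lower in 85, gives way in none, and the call is too close in 3; this pair is one of the pairs counted for the class.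

If a further pair from the class is to be judged, take the difference in the zero-point-corrected energy to be its value in electronic energy: within 0.3 kcal/mol of that value eight times out of ten; of the 88 ranked pairs the ranking survives in 85; for a single reaction energy the median shift is 1.0 kcal/mol: at least twice a difference's 0.2 kcal/mol; the counts compare one setting with the other and give no verdict on the harmonic treatment.

For this pair the rule is off by 0.4 kcal/mol, a miss outside the 0.3 kcal/mol that covers eight pairs in ten; the ranking is the same both times: the 3-cyanophenyl member lies lower in electronic energy and in the zero-point-corrected energy.

How often such an estimate holds was counted on some computed cases of the class; for further cases it may hold less often.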